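`C=C[N:7]=[N+:2]=[N-:9].Clc1ccc([C:3]#[CH:1])cc1>>C=C[n:7]1[n:2][n:9][cH:1][c:3]1-c1ccc(Cl)cc1`

`C[N:7]=[N+:2]=[N-:9].Clc1ccc([C:3]#[CH:1])cc1>>C[n:7]1[n:2][n:9][cH:1][c:3]1-c1ccc(Cl)cc1`

The pair shown is made of two reactions of a single class: from left to right as drawn, a 1,3-dipolar cycloaddition of an azide to an alkyne each time.

In both reactions the left-hand side holds the same alkyne, with C3 and C1 joined by a triple bond, a hydrogen atom on C1 and a para-chlorophenyl ring on C3, beside an azide whose nitrogen chain runs N7, N2, N9. On the left-hand side N2 bears a positive and N9 a negative formal charge. The right-hand side of each reaction is a single molecule with a five-membered ring of three nitrogen atoms and two carbon atoms. Two bonds form, the same in the vinyl member and the methyl member: N7-C3 and N9-C1. These close the ring in the sequence N7, N2, N9, C1, C3. No bond breaks as drawn. C3-C1, a triple bond on the left-hand side, is a ring bond on the right-hand side; N7-N2 and N2-N9, drawn double on the left-hand side, are ring bonds too, and the formal charges are gone. The one group that is changed is the substituent on N7: a vinyl group in the vinyl member, a methyl group in the methyl member. On each side that group is bonded directly to N7, an atom that gains a new bond, and on the right-hand side it stands on the ring nitrogen next to C3.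

A difference of 1.0 kcal/mol or less is too close to call; above that, the lower reaction energy is the more negative or less positive one; either member's reaction energy is a difference between the separate, relaxed molecules of the two sides: right-hand side less left-hand side; only the kind of energy changes; level and medium stay B3LYP-D3(BJ)/def2-SVP and the gas phase; neither kind of energy has structures of its own: structures and harmonic frequencies are those of B3LYP-D3(BJ)/def2-SVP; each free energy is that of ideal gases at 1 atm and 298.15 K; two molecules end as one in both reactions: translation and rotation are given up for vibration, a loss of entropy that the free energy counts and the electronic energy does not.

Taken in electronic energy, the reaction energy is -70.0 kcal/mol in the vinyl member's case and -73.8 kcal/mol in the methyl member's: the methyl member is lower in reaction energy by 3.8 kcal/mol.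

The vinyl member has a reaction energy of -52.3 kcal/mol in free energy, the methyl member one of -55.5 kcal/mol; the difference comes to 3.2 kcal/mol, and the lower value belongs to the methyl member.

The difference, the methyl member's reaction energy less the vinyl member's, is itself a reaction energy: that of a formal exchange, the methyl member's reaction run forwards and the vinyl member's run backwards.

The step from electronic energy to free energy changes the reaction energy of the vinyl member by +17.7 kcal/mol and that of the methyl member by +18.3 kcal/mol; the difference between the two changes by 0.6 kcal/mol, from -3.8 kcal/mol to -3.2 kcal/mol.

From 327 reactions of this class 420 pairs were formed and counted: a reaction energy shifts by 18.2 kcal/mol in the median, a difference by 0.4 kcal/mol (sizes only); eight in ten differences change by 0.8 kcal/mol at most; a lower member is named in electronic energy in 264 pairs; in free energy that member stays lower in 225, gives way in none, and the call is too close in 39; that count includes this pair.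

In the case of one more pair from this class, the difference in free energy can be put equal to the one in electronic energy, a rule that is off by 0.8 kcal/mol or less eight times out of ten; in 225 of the 264 ranked pairs the lower member stays the same; single reaction energies are shifted at least twice as much, 18.2 kcal/mol against 0.4 kcal/mol in the median; the counts compare one setting with the other and give no verdict on the harmonic treatment.

This pair: a change of 0.6 kcal/mol in the difference, within the 0.8 kcal/mol that covers eight pairs in ten; the methyl member stays the lower member, in electronic energy and in free energy.

How often such an estimate holds was counted on some computed cases of the class; for further cases it may hold less often.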